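For the step `CN(C)C(=O)[CH:6]=[N+:3]=[N-:4].C1CC1[C:1]#[CH:5]>>CN(C)C(=O)[C@H:6]1[N:3]=[N:4][CH:5]=[C:1]1C1CC1`, how high is the barrier, how long are the two forming bonds at the transition state, and what does that transition state look like?

On seeing the structures, the forecaster reasoned that the amide carbonyl on C6 would draw electron density out of the dipole. It reasoned that this would make the carbon end less nucleophilic, and so mistook the terminal nitrogen N4 for the more nucleophilic end, which in a diazo compound is the carbon. It expected the cyclopropyl group on C1 to be a weak donor through its bent ring bonds. The forecaster judged the alkyne to be unactivated and the dipole to be deactivated by the amide. It argued that the loss of translational and rotational freedom should add an entropic cost to the free-energy barrier even from the pre-reactive complex. The forecaster concluded that these effects should fix its figure for the barrier. The forecaster judged C6 to be the larger end of the dipole. The forecaster expected a longer C6-C1 between two substituted carbons and a shorter N4-C5 as the more advanced forming bond. The forecaster concluded that both bonds would still be long beside their final lengths and that the alkyne would already be bent. It concluded that the diazo unit would be pyramidalizing and that the transition state would be central.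

The step drawn here, read from left to right, is a 1,3-dipolar cycloaddition of a diazo compound to an alkyne. Partner A is `CN(C)C(=O)[CH:6]=[N+:3]=[N-:4]`, which bears N3, N4 and C6, and partner B is `[CH:5]#[C:1]C1CC1`, which bears C1 and C5. C6 carries the dimethylamide group and C1 the cyclopropyl group, while C5 carries a hydrogen. Two bonds form, C6-C1 and N4-C5, and a five-membered ring closes through C6, N3, N4, C5 and C1. C6-N3 drops to a single bond, and the triple bond C1-C5 drops to a double bond. The path has a single stage.

By bond order is meant the Wiberg bond order in the IAO basis, by charge the IAO charge, at B3LYP-D3(BJ)/def2-SVP. The optimised saddle point has a C6-C1 distance of 2.22 Å at the transition state. The forecast of 2.40 Å for C6-C1 is 0.18 Å longer than the calculated value. The same structure has an N4-C5 distance of 2.27 Å. The forecast of 2.22 Å for N4-C5 is 0.05 Å shorter than the calculated value and counts as a hit. The ring of the product carries a C6-C1 distance of 1.50 Å at the product end of the path and an N4-C5 distance of 1.42 Å.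

How far have the bonds come? The bond order of C6-C1 at the transition state, 0.31, and that of N4-C5, 0.29, are about the same. Beside these stand a C6-N3 bond order of 1.27 at the transition state, a C1-C5 bond order of 2.50 and an N3-N4 bond order of 2.28. C6-C1 has made 30% of its change in bond order, and N4-C5 has made 25% of its change in bond order. The two forming bonds have made 28% of their change in bond order on average. The blind forecast that the transition state would be central does not hold: this is an early transition state.

For the frontier orbitals, the gap from the HOMO of partner B to the LUMO of partner A at B3LYP-D3(BJ)/def2-SVP, 4.9 eV, is smaller than the gap from the HOMO of partner A to the LUMO of partner B at B3LYP-D3(BJ)/def2-SVP, 7.4 eV.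

The energy question comes next. Unless the sentence names something else, read every energy as free energy (harmonic, 1 atm) at ωB97M-V/def2-TZVP on geometries from B3LYP-D3(BJ)/def2-SVP in the gas phase and every barrier as measured from the complex of the two partners. The electronic distortion energy of partner B at B3LYP-D3(BJ)/def2-SVP in the gas phase, 10.2 kcal/mol, is smaller than that of partner A, 23.4 kcal/mol. The 23.4 kcal/mol of electronic energy to distort partner A, the 10.2 kcal/mol of electronic energy to distort partner B and the electronic interaction energy of -18.1 kcal/mol between them add up to the barrier of 15.5 kcal/mol in electronic energy above the separated molecules at B3LYP-D3(BJ)/def2-SVP in the gas phase. For the step as a whole, the calculation has a reaction energy of -41.7 kcal/mol at ωB97M-V/def2-TZVP//B3LYP-D3(BJ)/def2-SVP in the gas phase, in free energy (harmonic, 1 atm), between the minima at the two ends of the path. The climb asked about comes out as a 25.1 kcal/mol barrier at ωB97M-V/def2-TZVP//B3LYP-D3(BJ)/def2-SVP in the gas phase, in free energy (harmonic, 1 atm), above the complex of the two partners. The blind forecast of 23.0 kcal/mol for the barrier in free energy (harmonic, 1 atm) above the complex of the two partners at ωB97M-V/def2-TZVP//B3LYP-D3(BJ)/def2-SVP in the gas phase lies 2.1 kcal/mol under the calculated value.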